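I start with the ring of atoms in which the bonds change: in `C1CC1[C:3]#[N+:6][O-:5].C[C:4](C)=[N:8]CC#N>>C[C:4]1(C)[O:5][N:6]=[C:3](C2CC2)[N:8]1CC#N` it has five atoms at the saddle point, C3, N6, O5, C4 and N8. The step drawn here, read from left to right, is a 1,3-dipolar cycloaddition of a nitrile oxide to an imine.

Now the drawn structures. On the left, C3 carries the cyclopropyl ring and a triple bond to N6. N6 carries O5, with a positive formal charge on N6 and a negative one on O5. In the partner, C4 bears two methyl groups and a double bond to N8, and N8 bears the cyanomethyl group. Two bonds form: C3-N8 and O5-C4. N8-C4 drops to a single bond. C3-N6 is drawn triple on the left and double on the right.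

That much I can read off. The rest stays open. How high is the barrier? What is the reaction energy? How far do these numbers differ from level to level?

I fix the structures next. The saddle point and the minima on both sides were optimised at B3LYP-D3(BJ)/def2-SVP, and every other level here is a single point on those structures. The level is B3LYP-D3(BJ)/def2-SVP in the gas phase, the energies are given in electronic energy and a barrier is counted from the separated molecules, unless something else is named.

I begin at the level of the geometry. The step has a 4.7 kcal/mol barrier in electronic energy above the separated molecules at B3LYP-D3(BJ)/def2-SVP in the gas phase. Between its two sides the calculation finds a -42.7 kcal/mol reaction energy in electronic energy between the separate, relaxed molecules of the two sides at B3LYP-D3(BJ)/def2-SVP in the gas phase.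

Another basis set comes next: B3LYP-D3(BJ)/6-31G(d). Here I get a 4.0 kcal/mol barrier in electronic energy above the separated molecules at B3LYP-D3(BJ)/6-31G(d)//B3LYP-D3(BJ)/def2-SVP in the gas phase. The two sides of the step are separated by a -43.3 kcal/mol reaction energy in electronic energy between the separate, relaxed molecules of the two sides at B3LYP-D3(BJ)/6-31G(d)//B3LYP-D3(BJ)/def2-SVP in the gas phase. How far is this barrier from my starting value? From B3LYP-D3(BJ)/def2-SVP to B3LYP-D3(BJ)/6-31G(d)//B3LYP-D3(BJ)/def2-SVP the barrier, counted from the separated molecules, moves by 0.7 kcal/mol: the two values count as about the same; both barriers are in electronic energy in the gas phase.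

Now I change functional and basis set at once: ωB97M-V/def2-TZVP. The same saddle point now carries a 9.4 kcal/mol barrier in electronic energy above the separated molecules at ωB97M-V/def2-TZVP//B3LYP-D3(BJ)/def2-SVP in the gas phase. For the two sides I write down a -46.7 kcal/mol reaction energy in electronic energy between the separate, relaxed molecules of the two sides at ωB97M-V/def2-TZVP//B3LYP-D3(BJ)/def2-SVP in the gas phase. One question remains: how far is this barrier from my starting value? From B3LYP-D3(BJ)/def2-SVP to ωB97M-V/def2-TZVP//B3LYP-D3(BJ)/def2-SVP the barrier, counted from the separated molecules, rises by 4.7 kcal/mol; both barriers are in electronic energy in the gas phase.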